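A: What the forecaster could see: the drawn structures, the list of changing bonds, the level and the medium. What it could not see: any number of the calculation. The reactant is `CN(C)C[CH:8](N)[CH2:3][OH:4]`, and the products are `[H]/[O+:4]=[C-:3]\[H]` and `CN(C)C[CH2:8]N`.

B: Read the bonds for me.

A: C3 carries H3 and the hydroxyl oxygen O4, and it is bonded to C8, the carbon that bears the amino group. Between reactant and products C8-C3 breaks, C3-H3 breaks, and C8-H3 forms. C8, C3 and H3 make a ring of three atoms at the saddle point. In the product C3 is left with one hydrogen and O4.

B: How did the forecaster argue from that?

A: The forecaster reasoned that the reverse reaction is the insertion of a divalent carbon into a bond between carbon and hydrogen. It thought that such an insertion should cost next to nothing. The forecaster concluded that the forward barrier should sit only a little above the cost of the whole step. It judged that cost to be large, because two bonds would be given up for one and the carbon left behind would be divalent. The forecaster assumed that the hydroxyl group would ease this through its lone pair, but that this would not be enough.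

B: And the geometry?

A: The forecaster inferred that the transition state should be late. It expected the bond from C8 to C3 to be stretched a long distance and H3 to sit close to its place on C8.

B: Then the geometry of the saddle point.

A: The calculation gives lengths of 1.38 Å for C8-H3 and 1.24 Å for C3-H3 and 2.31 Å for C8-C3 at the transition state.

B: And in bond orders?

A: A word on definitions: charges are IAO charges and bond orders are Wiberg bond orders in the IAO basis, at B3LYP-D3(BJ)/def2-SVP on the data set's geometries. On each bond's share of change: C8-H3 stands at 38% of its change in bond order at the transition state, and C3-H3 stands at 39% of its change in bond order. For the carbon-carbon bond, C8-C3 stands at 51% of its change in bond order. Over the set, on average the three forming and breaking bonds stand at 43% of their change in bond order. The bond to oxygen shows a C3-O4 bond order of 1.25.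

B: Now the energies. Under which convention?

A: Throughout, the level is B3LYP-D3/TZVP in the gas phase and the energies are given in electronic energy, unless something else is named; a barrier is counted from the reactant as the data set optimised it on its own. The RGD1 data set reports no path followed from this saddle point at a DFT level; it assigned the saddle point to this reaction with a trained classifier; the energies, at B3LYP-D3/TZVP, are the set's own, and the bond orders and charges are ours, at B3LYP-D3(BJ)/def2-SVP on the set's geometries. The calculation gives a barrier of 84.7 kcal/mol in electronic energy at B3LYP-D3/TZVP in the gas phase (above the reactant as the data set optimised it on its own).

B: What does the step as a whole cost?

A: The calculation gives a reaction energy in electronic energy at B3LYP-D3/TZVP in the gas phase (between the molecules of the two sides, each as the data set optimised it on its own) that comes to 73.6 kcal/mol.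

B: And the way back?

A: For that direction the calculation gives a reverse barrier of 11.0 kcal/mol in electronic energy at B3LYP-D3/TZVP in the gas phase (above the separate products, each as the data set optimised it on its own). At this level and from that zero, the insertion costs more than the forecaster's guess of next to nothing.

B: Take the verdicts one by one. The barrier?

A: On the barrier: the blind forecast of 72.0 kcal/mol for the barrier in electronic energy at B3LYP-D3/TZVP in the gas phase (above the reactant as the data set optimised it on its own) came out 12.7 kcal/mol too low.

B: The position of the transition state?

A: On its position: the blind forecast that the transition state would be late does not hold: this is a central transition state.

B: The two lengths?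

A: On the forming bond: the blind forecast of 1.30 Å for C8-H3 at the transition state came out 0.08 Å too short, which counts as a hit. On the breaking carbon-carbon bond: the forecast of 2.15 Å for C8-C3 came out 0.16 Å too short.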